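On the left of `COc1ccc([C:9]([N-:2][N+:7]#[C:8]C)=[O:5])cc1>>COc1ccc(-[c:9]2[n:2][n:7][c:8](C)[o:5]2)cc1`, a para-methoxyphenyl group sits on the carbonyl carbon C9 and a methyl group sits on the terminal carbon C8, with the two nitrogens N2 and N7 linking these carbons. The step drawn here, read from left to right, is a ring closure of an N-acyl nitrile imine to a 1,3,4-oxadiazole.

The reactant `C[C:8]#[N+:7][N-:2][C:9](=[O:5])c1ccc(OC)cc1` is an open chain, neutral overall, that carries two formal charges: N2 bears the negative one and N7 the positive one. C9 is bonded to the benzene ring, to N2 and, by a double bond, to O5. N2 is singly bonded to both C9 and N7. N7 is joined to C8 by a triple bond, and C8 has the methyl group as its only other neighbour. O5 is terminal, bonded to C9 alone. The methoxy group stands para to C9 on the benzene ring, outside the chain of O5, C9, N2, N7 and C8. None of these five atoms bears a hydrogen, and no atom enters or leaves.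

One bond forms, C8-O5, and it joins the two ends of the chain. No bond breaks as drawn. C9-O5 drops to a single bond. N2-C9 rises to a double bond. C8-N7 drops from a triple to a double bond. The product `COc1ccc(-[c:9]2[n:2][n:7][c:8](C)[o:5]2)cc1` holds one new ring, five-membered and uncharged, made of one oxygen, two nitrogens and two carbons. In it, O5 now bears C8 as well as C9, while C9 keeps the para-methoxyphenyl group and C8 the methyl group.

Barriers from the reactant at its lowest located minimum, in electronic energy, in the gas phase, on geometries optimised at B3LYP-D3(BJ)/def2-SVP. This step's barrier reads 6.9 kcal/mol at B3LYP-D3(BJ)/def2-SVP and 6.2 kcal/mol at B3LYP-D3(BJ)/def2-TZVP, a move by -0.7 kcal/mol. Eight of ten of the 97 steps of its class computed alike show a move between -0.9 kcal/mol and -0.1 kcal/mol, with a median of -0.2 kcal/mol: this step lies inside that span. The class's median move, -0.2 kcal/mol, is small: what counts on a next step of this class computed alike is the allowance: the barrier at B3LYP-D3(BJ)/def2-SVP with the median added came within 0.7 kcal/mol of the barrier at B3LYP-D3(BJ)/def2-TZVP in eight of ten or more of these steps. This step's own sum, 6.7 kcal/mol, misses its barrier at B3LYP-D3(BJ)/def2-TZVP by 0.5 kcal/mol: within the allowance; with nothing added the two barriers lie 0.7 kcal/mol apart; this step is one of the 97 steps counted.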